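What sits at the reacting atoms? In the alkene `C[C:5](C)=[CH2:9]`, C5 carries two methyl groups, C9 carries two hydrogens, and a double bond joins C5 to C9. In the peracid `O=[N+]([O-])c1cccc([C:8](=[O:4])[O:10][OH:2])c1`, O2 carries H2 and is bonded to O10. O10 is bonded to C8, and C8 has a double bond to O4 and a single bond to a benzene ring. That ring also bears a nitro group, with one ring carbon between the carbon bearing the nitro group and the carbon bearing C8.

What is the whole step as drawn? Written out in full, it is `C[C:5](C)=[CH2:9].O=[N+]([O-])c1cccc([C:8](=[O:4])[O:10][OH:2])c1>>C[C:5]1(C)[CH2:9][O:2]1.O=[N+]([O-])c1cccc([C:8]([OH:4])=[O:10])c1`.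

As drawn, from left to right, this step is an epoxidation of an alkene by a peracid (the Prilezhaev reaction).

Which molecules stand on the product side? One is the epoxide `C[C:5]1(C)[CH2:9][O:2]1`, which has a three-membered ring of two carbons and one oxygen. The other is the carboxylic acid `O=[N+]([O-])c1cccc([C:8]([OH:4])=[O:10])c1`, which still bears the nitro group on its benzene ring.

Which bonds are new, and which are gone? Three bonds are new on the product side: C9-O2, C5-O2 and H2-O4. Two bonds are gone: O2-H2 and O2-O10. H2 passes from O2 to O4.

What becomes of the drawn double bonds? C9-C5 drops to a single bond. O10-C8 rises to a double bond, and C8-O4 drops to a single bond.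

Only the level of the energy changes: the geometries are those of B3LYP-D3(BJ)/def2-SVP; the energies are electronic, in the gas phase; reaction energies are differences between the separate, relaxed molecules of the two sides.

The reaction energy of this step is -56.0 kcal/mol at M06-2X/def2-TZVP, -52.7 kcal/mol at ωB97M-V/def2-TZVP: the reaction energy shifts by +3.3 kcal/mol.

Among the 503 steps counted for this class, the shift has a median of +3.1 kcal/mol, eight of ten from +2.5 kcal/mol to +3.8 kcal/mol; this step, one of those counted, lies inside that span.

For a further step in this class, the estimate of the reaction energy at ωB97M-V/def2-TZVP is the value at M06-2X/def2-TZVP plus 3.1 kcal/mol, give or take 0.7 kcal/mol, that span's farthest reach from its median; the margin is on the shift between the two levels alone, not on how accurate either level is.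

For this step the rule yields -56.0 kcal/mol plus 3.1 kcal/mol, that is -52.9 kcal/mol, against -52.7 kcal/mol at ωB97M-V/def2-TZVP; the difference, 0.2 kcal/mol, is inside the margin.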